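I start at the reactant end, with every bond still as drawn. One partner is `Fc1ccc([N:4]=[N+:1]=[N-:5])cc1`. It carries a chain of three nitrogens on a fluorinated benzene ring. N4 is the nitrogen joined to the ring carbon. N1 is the middle one and bears the formal positive charge. N5 is the terminal one and bears the formal negative charge. The other partner is `NC(=O)[CH:9]=[CH2:8]`. It has a carbon-carbon double bond. C8 is the methylene end. C9 is the carbon that holds the primary amide group.

Now the product, `NC(=O)[C@H:9]1[N:5]=[N:1][N:4](c2ccc(F)cc2)[CH2:8]1`. I read its ring atom by atom: C9, N5, N1, N4, C8, and back to C9. That is a ring of five atoms as drawn. I compare both sides. N4-C8 forms. N5-C9 forms. C8-C9 drops to a single bond. N4-N1 drops to a single bond. The aryl group stays on N4 and the amide stays on C9.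

I write the questions down and leave them open. Where on the path does the transition state lie? How far have the two new bonds come when the energy is at its top? How high is the top? Does the path go through in a single sweep, or does it pause somewhere?

I need conventions before I read anything off. For the bonds, charges are IAO charges and bond orders are Wiberg bond orders in the IAO basis. For the energies, what follows is electronic energy at B3LYP-D3(BJ)/def2-SVP in the gas phase wherever nothing else is named, with each barrier counted from the complex of the two partners.

I walk forward now. My eyes stay on the two gaps between the partners, the one from N4 to C8 and the one from N5 to C9. I stop at a point on the reactant side of the stretch, and at 27% of the stretch of the path in which the bonds change the electronic energy at B3LYP-D3(BJ)/def2-SVP in the gas phase is 15.9 kcal/mol above the complex of the two partners, with N4-C8 at 2.27 Å (bond order 0.18), N5-C9 at 2.42 Å (0.14).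

I commit to that reading and move on. The same two gaps are what I watch next, along with the energy. Where does the top come? In the calculation, the transition state comes at 44% of the stretch of the path in which the bonds change. I take its character from the bond changes: judged by how far the bond changes have come, the transition state is early.

How do the two new bonds compare there? The computed bond orders speak to that: at the transition state, N4-C8 and N5-C9 are about equally far along.

I step on along the path toward the ring. The thing to look at is again the pair of nitrogen-carbon distances and their bond orders. At my second stop, at 51% of the stretch of the path in which the bonds change the electronic energy at B3LYP-D3(BJ)/def2-SVP in the gas phase is 18.1 kcal/mol above the complex of the two partners, with N4-C8 at 2.02 Å (bond order 0.44), N5-C9 at 2.13 Å (0.41).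

What about the sweep as a whole? Followed from end to end, the path has a single stage.

That leaves the height of the climb. The path's own value is an 18.5 kcal/mol barrier in electronic energy above the complex of the two partners at B3LYP-D3(BJ)/def2-SVP in the gas phase. On the same geometries, a second calculation finds a 21.9 kcal/mol barrier in electronic energy above the complex of the two partners at ωB97M-V/def2-TZVP//B3LYP-D3(BJ)/def2-SVP in the gas phase.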